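Six atoms form the ring in which the bonds change at the transition state, and you find them in this reaction: `C=C/C=C/[c:4]1o[cH:9][cH:2][cH:5]1.FC(F)[CH:6]=[O:1]>>C=C/C=C/[C@:4]12O[C@H:9]([CH:2]=[CH:5]1)[O:1][C@H:6]2C(F)F`. The step drawn here, read from left to right, is a hetero-Diels-Alder reaction of a diene with a heterodienophile. Which atoms are they? C4, C5, C2 and C9 belong to the ring of the diene `C=C/C=C/[c:4]1[cH:5][cH:2][cH:9]o1`, while C6 and O1 are the carbon and the oxygen of the carbonyl group of `[O:1]=[CH:6]C(F)F`. The butadienyl chain stands on C4, and the difluoromethyl group stands on C6.

What must change? Read the drawing. C4-C6 and C9-O1 are the two new bonds. C4-C5 drops to a single bond, and C2-C9 drops to a single bond. C5-C2 gains double-bond character, and C6-O1 drops to a single bond. In `C=C/C=C/[C@:4]12[CH:5]=[CH:2][C@H:9]([O:1][C@H:6]1C(F)F)O2`, C4 and C9 are bridged by the ring oxygen and by the C6-O1 unit. The transition state is exo, with the difluoromethyl group as the reference group.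

How high is the climb to that saddle point? And is there one number for it, or several? Settle the terms: here the level is ωB97M-V/def2-TZVP//B3LYP-D3(BJ)/def2-SVP in the gas phase, energies are told in electronic energy and a barrier is measured from the separated molecules, save where something else is named. For this step, the calculation finds a 20.9 kcal/mol barrier in electronic energy above the separated molecules at ωB97M-V/def2-TZVP//B3LYP-D3(BJ)/def2-SVP in the gas phase.

Now walk through the kinds of energy, one at a time. What does zero-point energy do? The saddle point then carries a 22.4 kcal/mol barrier in electronic energy with zero-point energy above the separated molecules at ωB97M-V/def2-TZVP//B3LYP-D3(BJ)/def2-SVP in the gas phase. And enthalpy? Here the step has a 21.6 kcal/mol barrier in enthalpy above the separated molecules at ωB97M-V/def2-TZVP//B3LYP-D3(BJ)/def2-SVP in the gas phase. Free energy comes next, with a 36.3 kcal/mol barrier in free energy (harmonic, 1 atm) above the separated molecules at ωB97M-V/def2-TZVP//B3LYP-D3(BJ)/def2-SVP in the gas phase.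

What about the soft vibrations? Low modes after Grimme means that each vibration's entropy is placed between that of a harmonic oscillator and that of a free rotor, the softer the vibration the closer to the rotor, while zero-point energy and enthalpy stay harmonic. With that treatment the step has a 36.7 kcal/mol barrier in free energy (low modes after Grimme, 1 atm) above the separated molecules at ωB97M-V/def2-TZVP//B3LYP-D3(BJ)/def2-SVP in the gas phase.

The standard state is the last thing to change. With harmonic vibrations you now have a 34.4 kcal/mol barrier in free energy (harmonic, 1 M) above the separated molecules at ωB97M-V/def2-TZVP//B3LYP-D3(BJ)/def2-SVP in the gas phase. With the low modes after Grimme you have a 34.8 kcal/mol barrier in free energy (low modes after Grimme, 1 M) above the separated molecules at ωB97M-V/def2-TZVP//B3LYP-D3(BJ)/def2-SVP in the gas phase.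

Where does the step lead? The calculation finds a reaction energy of 12.8 kcal/mol in electronic energy between the minima at the two ends of the path at B3LYP-D3(BJ)/def2-SVP in the gas phase. The path closes with a reaction energy of 4.6 kcal/mol in electronic energy between the minima at the two ends of the path at ωB97M-V/def2-TZVP//B3LYP-D3(BJ)/def2-SVP in the gas phase.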